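Which bonds have to be made and which broken among the labelled atoms of `C=CC[N+:4](=[CH2:9])[O-:8].COC(=O)O[CH:6]=[CH2:5]>>C=CC[N:4]1[CH2:9][CH2:5][C@H:6](OC(=O)OC)[O:8]1`?

As drawn, from left to right, this step is a 1,3-dipolar cycloaddition of a nitrone to an alkene.

C9-C5 forms, and O8-C6 forms. No bond breaks as drawn. C9-N4 drops to a single bond, and C5-C6 drops to a single bond.

What are the two molecules? The nitrone `C=CC[N+:4](=[CH2:9])[O-:8]` has a positive formal charge on N4 and a negative one on O8. N4 is bonded to O8, to the methylene carbon C9 by a double bond, and to an allyl group. The alkene `[CH2:5]=[CH:6]OC(=O)OC` has a methylene end, C5, and a second carbon, C6, which bears one hydrogen and the methoxycarbonyloxy group, attached through its oxygen atom.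

What does the product look like? In `C=CC[N:4]1[CH2:9][CH2:5][C@H:6](OC(=O)OC)[O:8]1` the atoms N4, C9, C5, C6 and O8 make up a ring of five atoms, and the formal charges on N4 and O8 are gone. C6 is now a stereocentre, and the product is drawn with one configuration there.

Every barrier here is an electronic energy at B3LYP-D3(BJ)/def2-SVP; every barrier is taken from the separated molecules; the structures are the gas-phase ones throughout, and a solvent model is laid on them in single-point calculations. The path computed for this step runs through the endo saddle point.

In a conductor-like polarizable continuum model of acetonitrile this step's barrier is 11.1 kcal/mol; in the SMD (solvation model based on density) continuum model of acetonitrile it is 10.1 kcal/mol, a shift of -1.0 kcal/mol with the change of model.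

Among the steps counted for the class, 513 in all, the shifts centre on a median of -0.6 kcal/mol, with eight of ten inside -1.0 kcal/mol to -0.1 kcal/mol; this step, itself counted, lies at the lower edge of that span.

With a further step of the class in view, the barrier in the conductor-like model of acetonitrile less 0.6 kcal/mol serves as the estimate of the one in the SMD model of acetonitrile; that estimate has a margin of 0.5 kcal/mol, the span's greatest distance from the median; what the margin covers is the shift's spread among the counted steps, not a model's error; with 0.5 kcal/mol of margin on 0.6 kcal/mol, eight cases of ten share the sign of the shift, while its size runs from -1.0 kcal/mol to -0.1 kcal/mol.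

On the present step 11.1 kcal/mol less 0.6 kcal/mol comes out at 10.5 kcal/mol, and the calculation in the SMD model of acetonitrile has 10.1 kcal/mol; the gap, 0.4 kcal/mol, lies inside the margin; without the 0.6 kcal/mol of the rule the gap is 1.0 kcal/mol. On the same geometries the more reliable ωB97M-V/def2-TZVP puts this step's gas-phase barrier 7.3 kcal/mol higher than B3LYP-D3(BJ)/def2-SVP does.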